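Bonds to track in `CC(C)(c1cc(F)cc(F)c1)[CH:4]=[O+:7][BH3-:5]>>CC(C)(c1cc(F)cc(F)c1)[CH2:4][O:7][BH2:5]`: H5-C4 forms and B5-H5 breaks. H5 starts on B5 and ends on C4, and B5 stays attached to O7 throughout. C4-O7 is drawn double on the left and single on the right, so it drops to a single bond in the same step. The formal charges on B5 and O7 are gone on the right.

The step drawn here, read from left to right, is a hydride shift from boron to carbon in the Lewis adduct of a borane and a carbonyl compound.

Open for me: how high is the saddle point above the start, what happens to that height when the kind of energy changes, and where does the count begin? One saddle point, several correct numbers, and I want them straight for later.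

Unless something else is named, an energy here is an electronic energy at ωB97M-V/def2-TZVP on geometries from B3LYP-D3(BJ)/def2-SVP in the gas phase, and a barrier is counted from the reactant at its lowest located minimum. Bare electronic energy is the place to begin: the saddle point comes with a barrier in electronic energy above the reactant at its lowest located minimum at ωB97M-V/def2-TZVP//B3LYP-D3(BJ)/def2-SVP in the gas phase that comes to 15.2 kcal/mol.

Zero-point energy is the next layer. Going from electronic energy to electronic energy with zero-point energy at B3LYP-D3(BJ)/def2-SVP in the gas phase lowers the barrier, counted from the reactant at its lowest located minimum, by 1.1 kcal/mol. The calculation then has a barrier in electronic energy with zero-point energy above the reactant at its lowest located minimum at ωB97M-V/def2-TZVP//B3LYP-D3(BJ)/def2-SVP in the gas phase that comes to 14.1 kcal/mol.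

Enthalpy comes next, with a barrier in enthalpy above the reactant at its lowest located minimum at ωB97M-V/def2-TZVP//B3LYP-D3(BJ)/def2-SVP in the gas phase that comes to 13.9 kcal/mol. Going from electronic energy to enthalpy at B3LYP-D3(BJ)/def2-SVP in the gas phase lowers the barrier, counted from the reactant at its lowest located minimum, by 1.3 kcal/mol.

The free energy of activation is the Gibbs energy difference between the transition state and the reactant, the quantity that enters the rate constant of the step. Here the step has a barrier in free energy (harmonic, 1 atm) above the reactant at its lowest located minimum at ωB97M-V/def2-TZVP//B3LYP-D3(BJ)/def2-SVP in the gas phase that comes to 14.2 kcal/mol. Switching the standard state brings a barrier in free energy (harmonic, 1 M) above the reactant at its lowest located minimum at ωB97M-V/def2-TZVP//B3LYP-D3(BJ)/def2-SVP in the gas phase that comes to 14.2 kcal/mol.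

Now the low modes: the saddle point comes with a barrier in free energy (low modes after Grimme, 1 atm) above the reactant at its lowest located minimum at ωB97M-V/def2-TZVP//B3LYP-D3(BJ)/def2-SVP in the gas phase that comes to 14.3 kcal/mol. Going from electronic energy to free energy (low modes after Grimme, 1 atm) at B3LYP-D3(BJ)/def2-SVP in the gas phase moves the barrier, counted from the reactant at its lowest located minimum, by 0.9 kcal/mol, which counts as about the same. With the standard state switched as well, the count is a barrier in free energy (low modes after Grimme, 1 M) above the reactant at its lowest located minimum at ωB97M-V/def2-TZVP//B3LYP-D3(BJ)/def2-SVP in the gas phase that comes to 14.3 kcal/mol. For my notes, the matching shift: going from electronic energy to free energy (low modes after Grimme, 1 M) at B3LYP-D3(BJ)/def2-SVP in the gas phase moves the barrier, counted from the reactant at its lowest located minimum, by 0.9 kcal/mol, which counts as about the same.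

Where the count starts is the remaining question. Every barrier so far starts from the reactant at its lowest located minimum. The minimum at the reactant end of the path is a starting point of its own, and from there the calculation finds a barrier in electronic energy above the minimum at the reactant end of the path at ωB97M-V/def2-TZVP//B3LYP-D3(BJ)/def2-SVP in the gas phase that comes to 13.4 kcal/mol.

Where does the step lead? The step has a reaction energy in electronic energy between the minima at the two ends of the path at ωB97M-V/def2-TZVP//B3LYP-D3(BJ)/def2-SVP in the gas phase that comes to -41.1 kcal/mol. The path shows a reaction energy in electronic energy between the minima at the two ends of the path at B3LYP-D3(BJ)/def2-SVP in the gas phase that comes to -40.5 kcal/mol.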